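What can be read off the drawing before any number is asked for? The reactant `C[N:7]1N[C:6](=O)[CH:4](C)[C:2]1=O` is a five-membered ring. N7 bears a methyl group and is joined to a second nitrogen, which carries a hydrogen. C2 and C6 are carbonyl carbons. C4 sits between them and bears a methyl group and a hydrogen. The products are `C[CH:4]=[C:2]=O` and `C[N:7]1N[C:6]1=O`, the second being a three-membered ring made of N7, its neighbouring nitrogen and C6. To get there, C4-C6 breaks, N7-C2 breaks, and N7-C6 forms. The reacting atoms N7, C6, C4 and C2 make up a ring of four atoms at the transition state.

What would one expect from this alone? The forecaster reasoned that the small ring and the cumulated product should both be costly to make. It also thought that the carbonyl groups would resist giving up their amide conjugation, so it expected a very high barrier. The forecaster concluded that the transition state should look like the products and so lie late. On the sequence, the forecaster argued that C4-C6 should loosen most easily, because charge left on C4 could spread onto the oxygen at C2. The forecaster pictured N7 then closing onto C6 and letting go of C2 in a second phase, so that the path would run in two stages.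

None of this can be tested until it is clear what is being counted. For the energies: unless something else is named, an energy here is an electronic energy at B3LYP-D3(BJ)/def2-SVP in the gas phase, and a barrier is counted from the minimum at the reactant end of the path. For the bonds: the bond orders are of Wiberg's kind, in the IAO basis.

Where do the three bonds stand on the way up the climb? The thing to watch is the distance from N7 to C6 across the ring, set against the two bonds that must go: at 25% of the stretch of the path in which the bonds change the electronic energy at B3LYP-D3(BJ)/def2-SVP in the gas phase is 64.0 kcal/mol above the minimum at the reactant end of the path, with N7-C6 at 1.94 Å (bond order 0.17), C4-C6 at 1.70 Å (0.83), N7-C2 at 1.44 Å (0.93).

How high is the top? The path passes over a barrier in electronic energy above the minimum at the reactant end of the path at B3LYP-D3(BJ)/def2-SVP in the gas phase that comes to 96.2 kcal/mol. A second treatment of the same geometries yields a barrier in electronic energy above the minimum at the reactant end of the path at ωB97M-V/def2-TZVP//B3LYP-D3(BJ)/def2-SVP in the gas phase that comes to 97.4 kcal/mol. On the height, the blind forecast of 68.0 kcal/mol for the barrier in electronic energy above the minimum at the reactant end of the path at B3LYP-D3(BJ)/def2-SVP in the gas phase came out 28.2 kcal/mol too low.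

Where on the path does that top lie? In the calculation, the transition state comes at 56% of the stretch of the path in which the bonds change. The blind forecast that the transition state would be late does not hold: judged by how far the bond changes have come, the transition state is central.

Which of the two breaking bonds still links the fragments beyond the top? That is the question to put to the molecule on the far side, where at 76% of the stretch of the path in which the bonds change the electronic energy at B3LYP-D3(BJ)/def2-SVP in the gas phase is 89.9 kcal/mol above the minimum at the reactant end of the path, with N7-C6 at 1.43 Å (bond order 0.85), C4-C6 at 2.82 Å (0.03), N7-C2 at 1.73 Å (0.53).

A single point does not give a sequence, so what has to be known is where each bond passes the middle of its own change. For one breaking bond, C4-C6 reaches half of its change at 45% of the stretch of the path in which the bonds change; for the other, N7-C2 reaches half of its change at 73% of that stretch. As to the sequence of the two, the blind forecast that C4-C6 would change before N7-C2 along the path holds: along the path C4-C6 changes before N7-C2. The new bond can be set against the same partner: along the path N7-C6 changes before N7-C2.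

Does the gap between the bond changes divide the path into parts? Concerning its shape, the blind forecast that the path would run in two stages does not hold: the path has a single stage.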